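In `[H]/N=[C:9](/[CH3:3])[CH:5](C)C.[H]/[N:1]=[CH:7]\C>>N=[C:9]=[CH2:3].C[CH:7]([NH2:1])[CH:5](C)C`, which moves first, the hydrogen or the carbon? Partner A is `[H]/N=[C:9](/[CH3:3])[CH:5](C)C`, which bears C3, H3, C5 and C9, and partner B is `[H]/[N:1]=[CH:7]\C`, which bears N1 and C7. I read the drawn structures. C5 sits on C9 and carries two methyl groups. C3 is the methyl carbon on C9, and it holds H3. C7 bears one methyl group, and it is double-bonded to N1. On the product side, C5 stands on C7 and the former H3 stands on N1. So C5 moves from C9 to C7, and H3 moves from C3 to N1. Two bonds form: C5-C7 and N1-H3. Two bonds break: C5-C9 and C3-H3. C3-C9 rises to a double bond. C7-N1 drops to a single bond. Traced around, C9, C3, H3, N1, C7 and C5 make a ring of six atoms at the transition state.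

Do these changes come in one stage or in two? The path runs in one stage. I fix the two breaking bonds now: the path opens with C5-C9 at 1.53 Å at the reactant end of the path and C3-H3 at 1.10 Å. The optimised structure at the saddle point has 2.52 Å for C5-C7 and 1.06 Å for N1-H3 and 2.12 Å for C5-C9 and 1.91 Å for C3-H3 at the transition state.

I need a yardstick for progress: the charges are IAO charges and the bond orders are of Wiberg's kind, in the IAO basis, at B3LYP-D3(BJ)/def2-SVP. How far has each bond come? N1-H3 stands at 83% of its change in bond order at the transition state, and C3-H3 stands at 88% of its change in bond order. C5-C9 stands at 58% of its change in bond order, and C5-C7 stands at 32% of its change in bond order. Where does this structure lie between the two ends? This is a late transition state, and on average the four forming and breaking bonds stand at 65% of their change in bond order at the transition state.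

Now the hydrogen against the carbon. Along the path C3-H3 changes before C5-C7, and along the path C3-H3 and N1-H3 change together.

Which partner gives electrons? Partner B has given up 0.15 e of charge at the transition state, and partner A has taken up 0.15 e of charge at the transition state.

What does it cost to bend each partner into shape? I settle the energy convention here: energies are given in electronic energy at ωB97M-V/def2-TZVP//B3LYP-D3(BJ)/def2-SVP in the gas phase, unless something else is named, and a barrier is counted from the separated molecules. In the calculation, partner A carries an electronic distortion energy of partner A of 139.2 kcal/mol at B3LYP-D3(BJ)/def2-SVP in the gas phase. Partner B carries an electronic distortion energy of partner B of 11.1 kcal/mol at B3LYP-D3(BJ)/def2-SVP in the gas phase. Against these stands an electronic interaction energy of -65.3 kcal/mol between the two distorted partners at the transition state at B3LYP-D3(BJ)/def2-SVP in the gas phase.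

How high is the step? The calculation gives a 97.5 kcal/mol barrier in electronic energy above the separated molecules at ωB97M-V/def2-TZVP//B3LYP-D3(BJ)/def2-SVP in the gas phase. And where does the step end? The computed end point is a reaction energy in electronic energy between the separate, relaxed molecules of the two sides at ωB97M-V/def2-TZVP//B3LYP-D3(BJ)/def2-SVP in the gas phase that comes to 13.7 kcal/mol.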